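What can be read off the drawing before any energy is asked for? The diene `[CH2:1]=[CH:3]/[CH:6]=[CH:7]/Cl` carries a chlorine on C7, at one end of its four-carbon chain, while C1 at the other end is a plain methylene. The alkene `[CH2:2]=[CH:5]C(=O)OC` carries a methyl ester group on C5, and C2 is its unsubstituted end. In the product `COC(=O)[C@H:5]1[CH2:2][CH2:1][CH:3]=[CH:6][C@@H:7]1Cl` the bonds C1-C2 and C7-C5 are new bonds, so a six-membered ring closes in which the chlorine-bearing carbon and the ester-bearing carbon are neighbours. C1-C3, C6-C7 and C2-C5 each drop to a single bond, and C3-C6 rises to a double bond. The saddle point in question has the exo shape, with the ester carbonyl group s-cis to the reacting double bond beside it.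

How high should the climb be? The forecaster reasoned that the ester group pulls electron density from the alkene. It thought that the chlorine gives through its lone pair and takes through the bond, so that the electronic match of the two molecules would be middling. It expected the contact between the chlorine and the ester carbon, and the lack of any endo help, to push the barrier up somewhat. For the reaction energy the forecaster argued that two pi bonds are traded for two sigma bonds, and it expected eclipsing of the adjacent substituents in the new ring to take a little away from the release.

A number means nothing until its convention is fixed: what follows is electronic energy at ωB97M-V/def2-TZVP on geometries from B3LYP-D3(BJ)/def2-SVP in the gas phase wherever nothing else is named, with each barrier counted from the separated molecules. The saddle point then stands at a barrier in electronic energy above the separated molecules at ωB97M-V/def2-TZVP//B3LYP-D3(BJ)/def2-SVP in the gas phase that comes to 16.9 kcal/mol. On the height of the climb, the blind forecast of 18.5 kcal/mol for the barrier in electronic energy above the separated molecules at ωB97M-V/def2-TZVP//B3LYP-D3(BJ)/def2-SVP in the gas phase came out 1.6 kcal/mol too high, which counts as a hit. The blind forecast of -41.0 kcal/mol for the reaction energy in electronic energy between the separate, relaxed molecules of the two sides at ωB97M-V/def2-TZVP//B3LYP-D3(BJ)/def2-SVP in the gas phase came out 6.5 kcal/mol too high.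

Which kind of energy is being quoted? Step by step, going from electronic energy to electronic energy with zero-point energy at B3LYP-D3(BJ)/def2-SVP in the gas phase raises the barrier, counted from the separated molecules, by 2.0 kcal/mol. Next, going from electronic energy to enthalpy at B3LYP-D3(BJ)/def2-SVP in the gas phase raises the barrier, counted from the separated molecules, by 1.1 kcal/mol. With the entropy term included, the same saddle point has a barrier in free energy (harmonic, 1 atm) above the separated molecules at ωB97M-V/def2-TZVP//B3LYP-D3(BJ)/def2-SVP in the gas phase that comes to 32.0 kcal/mol. If the low modes are handled after Grimme, one finds a barrier in free energy (low modes after Grimme, 1 atm) above the separated molecules at ωB97M-V/def2-TZVP//B3LYP-D3(BJ)/def2-SVP in the gas phase that comes to 32.7 kcal/mol. The standard state of a free energy for dissolved species fixes every species at unit molar concentration in place of unit pressure. At that standard state the computed value is a barrier in free energy (harmonic, 1 M) above the separated molecules at ωB97M-V/def2-TZVP//B3LYP-D3(BJ)/def2-SVP in the gas phase that comes to 30.1 kcal/mol.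

And what does the choice of functional and basis do on unchanged geometries? Side by side, on the geometries optimised at B3LYP-D3(BJ)/def2-SVP, the saddle point's and those of the minima on both sides, the barrier in electronic energy above the separated molecules in the gas phase comes to 9.4 kcal/mol at B3LYP-D3(BJ)/def2-SVP, 13.6 kcal/mol at B3LYP-D3(BJ)/def2-TZVP, 15.7 kcal/mol at M06-2X/def2-TZVP, 7.7 kcal/mol at PBE0-D3(BJ)/def2-SVP and 16.9 kcal/mol at ωB97M-V/def2-TZVP.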